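The reactant `CS[C:6](=[S:1])[O:5][CH2:2][CH2:7]CC#N` has one carbon, C6, with three heteroatoms on it: the doubly bonded sulfur S1, the oxygen O5 and a second sulfur that bears a methyl group. O5 links C6 to the methylene carbon C2. Next to C2 sits C7, which carries H7, a second hydrogen and a methylene group with the cyano group on it. S1 and C7 stand at opposite ends of the chain S1, C6, O5, C2, C7.

The reaction is `CS[C:6](=[S:1])[O:5][CH2:2][CH2:7]CC#N>>CS[C:6]([SH:1])=[O:5].N#CC[CH:7]=[CH2:2]`. As drawn, from left to right, this step is a Chugaev elimination.

The products are `CS[C:6](=[O:5])[SH:1]`, which has the former H7 on S1, and `[CH2:2]=[CH:7]CC#N`, which has a double bond between C7 and C2. H7-S1 forms, while H7-C7 and C2-O5 break. In the drawing, C7-C2 rises to a double bond, O5-C6 rises to a double bond and C6-S1 drops to a single bond. C6 keeps its three neighbours in both structures, and C7 keeps its methylene group with the cyano group. At the transition state the reacting atoms H7, S1, C6, O5, C2 and C7 form a ring of six atoms.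

The structures end there, and the calculation takes over. For the energies, the level is B3LYP-D3(BJ)/def2-SVP in the gas phase and the energies are given in electronic energy, unless something else is named; a barrier is counted from the minimum at the reactant end of the path. For the bonds, the bond orders are of Wiberg's kind, in the IAO basis.

For H7 and the C2-O5 bond, at 3% of the stretch of the path in which the bonds change the electronic energy at B3LYP-D3(BJ)/def2-SVP in the gas phase is 20.8 kcal/mol above the minimum at the reactant end of the path, with H7-S1 at 2.21 Å (bond order 0.05), H7-C7 at 1.10 Å (0.88), C2-O5 at 1.57 Å (0.83).

Where on this stretch does the transition state lie? The transition state lies at 49% of the stretch of the path in which the bonds change. Judged by how far the bond changes have come at the transition state, 47% on average (under 40% early, over 60% late), the transition state is central; the per cent of the stretch says where it lies on the way, which is another measure.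

How high is that transition state? The calculation gives a barrier in electronic energy above the minimum at the reactant end of the path at B3LYP-D3(BJ)/def2-SVP in the gas phase that comes to 39.8 kcal/mol. Beside it stands a barrier in electronic energy above the minimum at the reactant end of the path at ωB97M-V/def2-TZVP//B3LYP-D3(BJ)/def2-SVP in the gas phase that comes to 45.7 kcal/mol.

Then look again at the two bonds on H7, H7-S1 and H7-C7: at 77% of the stretch of the path in which the bonds change the electronic energy at B3LYP-D3(BJ)/def2-SVP in the gas phase is 27.4 kcal/mol above the minimum at the reactant end of the path, with H7-S1 at 1.37 Å (bond order 0.87), H7-C7 at 1.80 Å (0.09), C2-O5 at 2.25 Å (0.07). At 77% of that stretch the path is not yet at its end: the energy there lies 18.4 kcal/mol above the minimum at the product end of the path. In the calculation this step carries a reaction energy of 9.0 kcal/mol in electronic energy between the minima at the two ends of the path at B3LYP-D3(BJ)/def2-SVP in the gas phase.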